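The reaction as drawn: `c1nccc(c1)-n1nc(c[c:8]1[O-:3])-c1ccccc1.[Br:5][CH2:2]C=C>>n1(nc(c[c:8]1[O:3][CH2:2]C=C)-c1ccccc1)-c1ccncc1.[Br-:5]`.

The substrate holds a five-membered ring with two adjacent nitrogens. O3 carries the negative charge and is bonded to C8, a carbon of that ring. One neighbour of C8 is the ring nitrogen that bears the pyridine ring; the other is a ring carbon bearing hydrogen, and a phenyl group stands on the ring carbon beyond it. In the allyl bromide, C2 is a methylene that bears Br5 and is bonded to the vinyl group. Between the two sides O3-C2 forms and C2-Br5 breaks, and the bromine leaves as bromide.

What happens here is a substitution of halide by an aryloxide.

How high is the barrier of this step, and how many numbers can that one word stand for? Each number needs a kind of energy and a zero. In what comes next, barriers count from the separate molecules, as gas-phase electronic energy, except where stated. OrbMol v2 (a neural network potential) yielded the energies and coordinates.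

What does the bare electronic energy say? The calculation gives the step a barrier that comes to 4.6 kcal/mol above the separated molecules, in electronic energy. A single starting conformer stands behind the barrier.

What becomes of that number in free energy? The treatment of low modes after Grimme gives every vibration an entropy between that of a harmonic oscillator and that of a free rotor, nearer the rotor the softer the vibration, and it keeps zero-point energy and enthalpy harmonic. The barrier counted from the separate molecules climbs by 13.5 kcal/mol when free energy (298 K, 1 atm, low modes after Grimme) is used instead of electronic energy. The step then carries a barrier that comes to 18.1 kcal/mol above the separated molecules, in free energy.

From where is the barrier counted? Two molecules that react offer two answers: the molecules apart from each other, or the minimum that the substrate and the allyl bromide form as a pair on the reactant side. How high does the saddle point stand over that minimum? The calculation gives a barrier that comes to 16.3 kcal/mol above the complex of the two partners, in electronic energy. From the partners' complex the electronic barrier is 11.7 kcal/mol higher than from the isolated molecules. The same saddle point carries a barrier that comes to 16.9 kcal/mol above the complex of the two partners, in free energy. The potential approximates ωB97M-V/def2-TZVPD.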